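`C[S@@+:2]([CH-:6]c1ccoc1)[CH:9]1CCC[CH2:1]1`

I need three bonds, H1-C6, H1-C1 and C9-S2, and I read them off the step as drawn: `C[S@@+:2]([CH-:6]c1ccoc1)[CH:9]1CCC[CH2:1]1>>C[S:2][CH2:6]c1ccoc1.C1C[CH:9]=[CH:1]C1`. H1-C6 forms. H1-C1 breaks. C9-S2 breaks.

The step drawn here, read from left to right, is an alpha',beta elimination of a free sulfonium ylide over five centres, the ylide carbon taking the beta hydrogen, giving an alkene and a sulfide.

I check the atoms. S2 carries the positive charge and C6 the negative one. S2 is bonded to a methyl group, to C6 and to C9. C6 bears the furan ring. C9 belongs to a five-membered carbon ring, and C1 is its neighbour in that ring. H1 is bonded to C1. C1-C9 rises to a double bond in the ring product. S2 keeps the methyl group and C6, and the neutral sulfide leaves.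

I take the structures as they stand. The saddle point and the minima on both sides were optimised at B3LYP-D3(BJ)/def2-SVP, and every other level is a single point on those structures. Three questions are open. How high is the barrier? What does the reaction energy come to? How far does each number differ from level to level?

I need a convention for the energies: unless something else is named, barriers are counted from the reactant at its lowest located minimum and given in electronic energy, in the gas phase, at B3LYP-D3(BJ)/def2-SVP. The level of the structures themselves yields a barrier that comes to 10.9 kcal/mol above the reactant at its lowest located minimum, in electronic energy at B3LYP-D3(BJ)/def2-SVP in the gas phase.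

Next on my list is a second functional with the same basis set, which gives a barrier that comes to 13.0 kcal/mol above the reactant at its lowest located minimum, in electronic energy at PBE0-D3(BJ)/def2-SVP//B3LYP-D3(BJ)/def2-SVP in the gas phase. Same functional, second basis set: the calculation has a barrier that comes to 17.0 kcal/mol above the reactant at its lowest located minimum, in electronic energy at PBE0-D3(BJ)/def2-TZVP//B3LYP-D3(BJ)/def2-SVP in the gas phase. A third functional, back on the first basis set, comes with a barrier that comes to 16.2 kcal/mol above the reactant at its lowest located minimum, in electronic energy at ωB97X-D/def2-SVP//B3LYP-D3(BJ)/def2-SVP in the gas phase. On the second basis set, I write down a barrier that comes to 20.6 kcal/mol above the reactant at its lowest located minimum, in electronic energy at ωB97X-D/def2-TZVP//B3LYP-D3(BJ)/def2-SVP in the gas phase. The last level has a fourth functional and a basis set of its own, and there I find a barrier that comes to 16.4 kcal/mol above the reactant at its lowest located minimum, in electronic energy at M06-2X/6-31G(d)//B3LYP-D3(BJ)/def2-SVP in the gas phase.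

Now the two ends of the step, in the same order. I begin with a reaction energy that comes to -24.6 kcal/mol between the separate, relaxed molecules of the two sides, in electronic energy at B3LYP-D3(BJ)/def2-SVP in the gas phase. The second functional brings a reaction energy that comes to -20.6 kcal/mol between the separate, relaxed molecules of the two sides, in electronic energy at PBE0-D3(BJ)/def2-SVP//B3LYP-D3(BJ)/def2-SVP in the gas phase. Its second basis set brings a reaction energy that comes to -18.9 kcal/mol between the separate, relaxed molecules of the two sides, in electronic energy at PBE0-D3(BJ)/def2-TZVP//B3LYP-D3(BJ)/def2-SVP in the gas phase. For the third functional I note a reaction energy that comes to -25.9 kcal/mol between the separate, relaxed molecules of the two sides, in electronic energy at ωB97X-D/def2-SVP//B3LYP-D3(BJ)/def2-SVP in the gas phase. Its second basis set comes with a reaction energy that comes to -24.0 kcal/mol between the separate, relaxed molecules of the two sides, in electronic energy at ωB97X-D/def2-TZVP//B3LYP-D3(BJ)/def2-SVP in the gas phase. The last level closes the list with a reaction energy that comes to -28.9 kcal/mol between the separate, relaxed molecules of the two sides, in electronic energy at M06-2X/6-31G(d)//B3LYP-D3(BJ)/def2-SVP in the gas phase.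

That leaves the barrier shifts, and I keep my order. For the second functional on the first basis set, set against B3LYP-D3(BJ)/def2-SVP, PBE0-D3(BJ)/def2-SVP//B3LYP-D3(BJ)/def2-SVP raises the barrier, counted from the reactant at its lowest located minimum, by 2.1 kcal/mol; both barriers are in electronic energy in the gas phase. On its second basis set, set against B3LYP-D3(BJ)/def2-SVP, PBE0-D3(BJ)/def2-TZVP//B3LYP-D3(BJ)/def2-SVP raises the barrier, counted from the reactant at its lowest located minimum, by 6.1 kcal/mol; both barriers are in electronic energy in the gas phase. For the third functional, set against B3LYP-D3(BJ)/def2-SVP, ωB97X-D/def2-SVP//B3LYP-D3(BJ)/def2-SVP raises the barrier, counted from the reactant at its lowest located minimum, by 5.3 kcal/mol; both barriers are in electronic energy in the gas phase. On its second basis set, set against B3LYP-D3(BJ)/def2-SVP, ωB97X-D/def2-TZVP//B3LYP-D3(BJ)/def2-SVP raises the barrier, counted from the reactant at its lowest located minimum, by 9.7 kcal/mol; both barriers are in electronic energy in the gas phase. And for the last level, set against B3LYP-D3(BJ)/def2-SVP, M06-2X/6-31G(d)//B3LYP-D3(BJ)/def2-SVP raises the barrier, counted from the reactant at its lowest located minimum, by 5.5 kcal/mol; both barriers are in electronic energy in the gas phase.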